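`COc1ccc(-[c:7]2[n:5][n:6][cH:9][n:2][n:4]2)cc1.C[C:1]#[CH:3]`

The question is what this step does to its two molecules, bond by bond, and what the calculation then says of it. At the two ring carbons of the tetrazine, C7 carries a phenyl ring with a methoxy group para to C7, and C9 carries a hydrogen; at the two alkyne carbons of propyne, C1 carries a methyl group and C3 a hydrogen. The step as drawn is `COc1ccc(-[c:7]2[n:5][n:6][cH:9][n:2][n:4]2)cc1.C[C:1]#[CH:3]>>COc1ccc([C@@:7]23[N:5]=[N:6][C@@H:9]([N:2]=[N:4]2)[CH:3]=[C:1]3C)cc1`. The step drawn here, read from left to right, is a Diels-Alder reaction of an azine with an alkyne. On the left stand two separate molecules: the tetrazine `COc1ccc(-[c:7]2[n:5][n:6][cH:9][n:2][n:4]2)cc1`, whose six-membered ring runs through C7, N5, N6, C9, N2 and N4, and the alkyne `[CH:3]#[C:1]C`. On the right stands the single bicyclic molecule `COc1ccc([C@:7]23[N:5]=[N:6][C@H:9]([CH:3]=[C:1]2C)[N:2]=[N:4]3)cc1`. Two bonds form, C7-C1 and C9-C3, and no bond breaks as drawn. The methyl-bearing C1 is bonded to the aryl-bearing C7, and the hydrogen-bearing C3 is bonded to the hydrogen-bearing C9. In the product, C7 has four neighbours: the phenyl carbon, N4, N5 and C1. C9 also has four: its hydrogen, N2, N6 and C3. Three bridges of two atoms each join C7 to C9: N5 and N6, N4 and N2, C1 and C3. The product draws N5-N6 and N4-N2 as double bonds, and C7-N4, C7-N5, N2-C9 and N6-C9 as single bonds. The triple bond C1-C3 of the alkyne is a double bond in the product. Each reaction energy is taken between the separate, relaxed molecules of the two sides; the energies are electronic, in the gas phase; the two levels differ in how the energy is computed, not in the structures: the geometries are those of B3LYP-D3(BJ)/def2-SVP. For this step the calculation gives a reaction energy of -24.3 kcal/mol at B3LYP/def2-SVP and of -33.7 kcal/mol at B3LYP-D3(BJ)/def2-SVP, a shift of -9.4 kcal/mol. Within the class, over 182 counted steps, the median shift is -8.8 kcal/mol and eight of ten fall between -11.0 kcal/mol and -6.9 kcal/mol; this step, one of those counted, lies inside that span. On a further step of the class, take 8.8 kcal/mol off its reaction energy at B3LYP/def2-SVP to estimate the one at B3LYP-D3(BJ)/def2-SVP, allowing 2.2 kcal/mol (how far that span reaches from its median); such a margin covers the move from one level to the other and says nothing of the error left at the second. Worked on this step, -24.3 kcal/mol less 8.8 kcal/mol makes -33.1 kcal/mol, where B3LYP-D3(BJ)/def2-SVP gives -33.7 kcal/mol, a gap of 0.6 kcal/mol, inside the margin; if the 8.8 kcal/mol is left out, the gap comes to 9.4 kcal/mol.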